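`C[Si](C)(C)[C@@H:5]1[C:4](=O)[CH:3]=[C:9]1c1ccccn1`

Notes on this one, groups at the start. A trimethylsilyl group sits on C5, which also carries one hydrogen and is the stereocentre of the reactant. A pyridine ring sits on C9, attached through the ring carbon next to its nitrogen. C4 is the ketone carbon, and C3 carries one hydrogen. The reaction as drawn: `C[Si](C)(C)[C@@H:5]1[C:4](=O)[CH:3]=[C:9]1c1ccccn1>>C[Si](C)(C)/[CH:5]=[C:9](/c1ccccn1)[CH:3]=[C:4]=O`. The step drawn here, read from left to right, is an electrocyclic ring opening of a cyclobutenone to a vinylketene.

The ring of the reactant has four members, all of them carbon. C5 is bonded to C4, C4 to C3, C3 to C9 by the one double bond of the ring, and C9 back to C5. The ketone carbon therefore stands between the silyl-bearing carbon and the vinyl hydrogen carbon.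

One bond breaks: C4-C5, the ring bond between the ketone carbon and the silyl-bearing carbon. The ring is gone and the product is an open chain. C9-C5 rises to a double bond. C3-C9 drops to a single bond. C4-C3 rises to a double bond. In the product, C4 is the central carbon of the ketene unit, double-bonded to C3 on one side and to oxygen on the other. C5 is now a vinyl carbon with the silyl group and its hydrogen, and the stereocentre is gone. As drawn, the silyl group and the pyridine ring stand trans across C9-C5, which puts the silyl group on the same side as C3.

The two barriers are taken from the reactant at its lowest located minimum; one level serves throughout, B3LYP-D3(BJ)/def2-SVP, for geometries and harmonic frequencies too; free energies are for an ideal gas at 1 atm, 298.15 K; in this class one molecule passes through the saddle point. The Gibbs free energy of activation is the electronic barrier plus the changes in zero-point energy and thermal enthalpy, plus the entropy term, which is minus the temperature times the change in entropy. In free energy the barrier of this step reads 21.8 kcal/mol, in electronic energy 23.1 kcal/mol: they differ by the correction, -1.3 kcal/mol. Over 649 counted steps of the class: a median correction of -1.8 kcal/mol, -2.4 kcal/mol to -1.3 kcal/mol for four in five; this step's correction lies at the upper end of that range. An estimate for a further step of the class: its electronic barrier with 1.8 kcal/mol taken off, give or take 0.6 kcal/mol; at least four counted steps in five bear that out. Tried on this step: 23.1 kcal/mol with 1.8 kcal/mol taken off comes to 21.3 kcal/mol; the calculation gives 21.8 kcal/mol: 0.5 kcal/mol off, inside the margin.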